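As drawn, the dipole `CC(=O)[C:4]#[N+:9][O-:3]` carries an acetyl group on C4, which is joined to N9, and N9 in turn to the formally negative O3. The alkene `[CH2:1]=[C:5](C)C#N` has a methyl group and a cyano group on C5, while C1 is a plain methylene end. In the product `CC(=O)[C:4]1=[N:9][O:3][CH2:1][C@:5]1(C)C#N` a ring of five atoms has closed. C4-C5 forms and O3-C1 forms, C5-C1 drops to a single bond, C4-N9 drops from a triple to a double bond, and C5 ends up bearing four carbon neighbours.

The forecaster reasoned that cycloadditions of such a dipole onto plain alkenes set the baseline for the barrier. It reasoned that the acetyl group and the cyano group both pull electrons, so that the electronic match of the partners should be mediocre. Building a quaternary carbon was expected to add some cost, so the barrier should lie a little above that of a plain case. For the reaction energy, the forecaster argued that trading a carbon-carbon pi bond and the dipole's energy-rich triple bond for two sigma bonds should release much energy. The conjugated acetyl group in the product was expected to help, while the quaternary carbon and the lost conjugation of the alkene with the cyano group should take a little back.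

A convention comes before any number: what follows is electronic energy at ωB97M-V/def2-TZVP on geometries from B3LYP-D3(BJ)/def2-SVP in the gas phase wherever nothing else is named, with each barrier counted from the separated molecules. For the saddle point, whose reacting atoms form a ring of five atoms, the calculation finds a 13.6 kcal/mol barrier in electronic energy above the separated molecules at ωB97M-V/def2-TZVP//B3LYP-D3(BJ)/def2-SVP in the gas phase. The blind forecast of 14.0 kcal/mol for the barrier in electronic energy above the separated molecules at ωB97M-V/def2-TZVP//B3LYP-D3(BJ)/def2-SVP in the gas phase came out 0.4 kcal/mol too high, which counts as a hit. On the energy between the two sides, the blind forecast of -40.0 kcal/mol for the reaction energy in electronic energy between the separate, relaxed molecules of the two sides at ωB97M-V/def2-TZVP//B3LYP-D3(BJ)/def2-SVP in the gas phase came out 7.5 kcal/mol too high.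

The same saddle point can be quoted in other kinds of energy. Zero-point energy is the vibrational energy that a molecule keeps even in its lowest vibrational state. With it included, the computed value is a 14.5 kcal/mol barrier in electronic energy with zero-point energy above the separated molecules at ωB97M-V/def2-TZVP//B3LYP-D3(BJ)/def2-SVP in the gas phase. The next kind is the enthalpy: going from electronic energy to enthalpy at B3LYP-D3(BJ)/def2-SVP in the gas phase moves the barrier, counted from the separated molecules, by 0.3 kcal/mol, which counts as about the same. For the harmonic free energy, going from electronic energy to free energy (harmonic, 1 atm) at B3LYP-D3(BJ)/def2-SVP in the gas phase raises the barrier, counted from the separated molecules, by 14.0 kcal/mol. Treating the low modes separately leads to a 28.0 kcal/mol barrier in free energy (low modes after Grimme, 1 atm) above the separated molecules at ωB97M-V/def2-TZVP//B3LYP-D3(BJ)/def2-SVP in the gas phase, and changing the standard state to a 26.1 kcal/mol barrier in free energy (low modes after Grimme, 1 M) above the separated molecules at ωB97M-V/def2-TZVP//B3LYP-D3(BJ)/def2-SVP in the gas phase.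

There remains the level of theory: with the saddle point and the minima on both sides kept as optimised at B3LYP-D3(BJ)/def2-SVP, the barrier in electronic energy above the separated molecules in the gas phase comes to 9.1 kcal/mol at B3LYP-D3(BJ)/def2-SVP, 14.1 kcal/mol at M06-2X/6-311+G(d,p), 14.5 kcal/mol at ωB97X-D/6-311+G(d,p), 16.3 kcal/mol at ωB97X-D/def2-TZVP and 13.6 kcal/mol at ωB97M-V/def2-TZVP.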